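I read the drawing and start from the groups: `N#CC[C:4]#[N+:8][S-:6].N#CC[N:5]=[CH2:2]>>N#CC[C:4]1=[N:8][S:6][N:5](CC#N)[CH2:2]1`. On the left stands `N#CC[C:4]#[N+:8][S-:6]`. C4 carries a cyanomethyl group. Next to it comes N8, with the formal plus charge, and the chain ends at S6, with the formal minus charge. The partner is `[CH2:2]=[N:5]CC#N`. N5 carries a cyanomethyl group too. C2 is a methylene end, with hydrogens only. So each partner has one cyanomethyl arm on a reacting atom, and the imine carbon has none.

Now I count the changes. C4-C2 forms. S6-N5 forms. These two new bonds tie C4 and S6, the ends of the three-atom chain, to the two atoms of the imine link. C2-N5 drops to a single bond. C4-N8 is drawn triple on the left and double on the right. The product is `N#CC[C:4]1=[N:8][S:6][N:5](CC#N)[CH2:2]1`. Its ring runs C4, N8, S6, N5, C2, which makes five ring atoms. Both arms stay in place in the product: one on C4, one on N5. That settles the bookkeeping, and I move on.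

As drawn, from left to right, this step is a 1,3-dipolar cycloaddition of a nitrile sulfide to an imine. This way round is computed here as a rival to the other one; whether partners of these two kinds take it in an experiment is not said here.

The structures are done, and the energies are open. How high is the barrier of this step? How much energy separates its two sides? How far do these two numbers differ from one level to the next?

I fix the ground under those questions. The saddle point and the minima on both sides were optimised at B3LYP-D3(BJ)/def2-SVP. That is the geometry's own level. Every other level I take up is a single point on those geometries. Barriers are counted from the separated molecules; unless something else is named they are given in electronic energy, in the gas phase, at B3LYP-D3(BJ)/def2-SVP.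

I begin where the geometries were found. The calculation gives a 4.5 kcal/mol barrier in electronic energy above the separated molecules at B3LYP-D3(BJ)/def2-SVP in the gas phase. For the two sides it gives a reaction energy of -37.3 kcal/mol in electronic energy between the separate, relaxed molecules of the two sides at B3LYP-D3(BJ)/def2-SVP in the gas phase.

Now I take another functional and another basis set at once: PBE0-D3(BJ)/def2-TZVP. This single point yields a 6.1 kcal/mol barrier in electronic energy above the separated molecules at PBE0-D3(BJ)/def2-TZVP//B3LYP-D3(BJ)/def2-SVP in the gas phase. Going from B3LYP-D3(BJ)/def2-SVP to PBE0-D3(BJ)/def2-TZVP//B3LYP-D3(BJ)/def2-SVP, in electronic energy in the gas phase, raises the barrier, counted from the separated molecules, by 1.6 kcal/mol. The two sides stand at a reaction energy of -45.5 kcal/mol in electronic energy between the separate, relaxed molecules of the two sides at PBE0-D3(BJ)/def2-TZVP//B3LYP-D3(BJ)/def2-SVP in the gas phase.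

Next comes a third functional, on the basis set of the geometries: ωB97X-D/def2-SVP. Here the saddle point comes out with a 9.3 kcal/mol barrier in electronic energy above the separated molecules at ωB97X-D/def2-SVP//B3LYP-D3(BJ)/def2-SVP in the gas phase. Going from B3LYP-D3(BJ)/def2-SVP to ωB97X-D/def2-SVP//B3LYP-D3(BJ)/def2-SVP, in electronic energy in the gas phase, raises the barrier, counted from the separated molecules, by 4.8 kcal/mol. The two sides come out with a reaction energy of -43.0 kcal/mol in electronic energy between the separate, relaxed molecules of the two sides at ωB97X-D/def2-SVP//B3LYP-D3(BJ)/def2-SVP in the gas phase.

Then I keep that functional and change only the basis set: ωB97X-D/def2-TZVP. The saddle point now has a 12.1 kcal/mol barrier in electronic energy above the separated molecules at ωB97X-D/def2-TZVP//B3LYP-D3(BJ)/def2-SVP in the gas phase. Going from B3LYP-D3(BJ)/def2-SVP to ωB97X-D/def2-TZVP//B3LYP-D3(BJ)/def2-SVP, in electronic energy in the gas phase, raises the barrier, counted from the separated molecules, by 7.6 kcal/mol. For the two sides I write down a reaction energy of -41.9 kcal/mol in electronic energy between the separate, relaxed molecules of the two sides at ωB97X-D/def2-TZVP//B3LYP-D3(BJ)/def2-SVP in the gas phase.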